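`COC(=O)[C:10]1=[C:9](c2ccccc2F)[N:3](C)[C:8](=[O:7])[C:6]1=[O:4]>>COC(=O)[C:10](/[C:9](c1ccccc1F)=[N:3]/C)=[C:6]=[O:4].[C-:8]#[O+:7]`

`CCO[C:9]1=[C:10](C(=O)OC)[C:6](=[O:4])[C:8](=[O:7])[N:3]1C>>CCO/[C:9]([C:10](C(=O)OC)=[C:6]=[O:4])=[N:3]\C.[C-:8]#[O+:7]`

The two reactions drawn here belong to one class: read from left to right, each is a loss of carbon monoxide from a pyrrole-2,3-dione to an imidoylketene.

The 2-fluorophenyl member and the ethoxy member share the same five-membered ring, whose atoms run N3, C8, C6, C10, C9 and back to N3. In both reactants N3 carries a methyl group, C8 and C6 are neighbouring carbonyl carbons bearing O7 and O4, and C10 carries a methyl ester group. A ring double bond joins C10 and C9.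

The bond changes are the same in both reactions. N3-C8 breaks and C8-C6 breaks, so the ring opens and C8 leaves with O7. No new bond forms between two separate atoms. In the remaining chain, N3-C9 rises to a double bond, C10-C9 drops to a single bond, and C6-C10 rises to a double bond; in the departing carbon monoxide, C8-O7 rises to a triple bond. The ketene unit is made up of C10, C6 and O4.

The one group that is changed sits on C9: a 2-fluorophenyl ring in the 2-fluorophenyl member, and an ethoxy group, attached through its oxygen, in the ethoxy member. C9 is not an end of either breaking bond. It is bonded to N3, which is one end of N3-C8, so the group stands next to a breaking bond.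

Each reaction gives two products: carbon monoxide and an open-chain imidoylketene that still carries the changed group on C9.

A gap is called only where it is larger than 1.0 kcal/mol; each structure is the one optimised in the gas phase, with the solvent model added by a single-point calculation; the zero of both barriers is the reactant at its lowest located minimum; the numbers compared are electronic energies at B3LYP-D3(BJ)/def2-SVP.

In the gas phase one finds a barrier of 45.4 kcal/mol for the 2-fluorophenyl member and of 46.7 kcal/mol for the ethoxy member; between the two lies a gap of 1.3 kcal/mol, the 2-fluorophenyl member being the lower.

In a conductor-like polarizable continuum model of acetonitrile the calculation gives 51.5 kcal/mol for the 2-fluorophenyl member and 52.6 kcal/mol for the ethoxy member; the gap is 1.1 kcal/mol, and the lower barrier is the 2-fluorophenyl member's.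

With the change of medium the 2-fluorophenyl member's barrier moves by +6.1 kcal/mol and the ethoxy member's by +5.9 kcal/mol; taken as the ethoxy member's barrier less the 2-fluorophenyl member's, the gap is +1.3 kcal/mol in the gas phase and +1.1 kcal/mol in the conductor-like model of acetonitrile, a move of 0.2 kcal/mol.

With 202 pairs of 139 reactions of this class counted, the median size of a barrier's move is 5.0 kcal/mol, that of a gap's move 0.7 kcal/mol; 1.6 kcal/mol or less is the move of eight gaps in ten; counted over the 139 pairs whose gap is called in the gas phase: the same order in the conductor-like model of acetonitrile in 125, the other order in none, too close to call in 14; the count takes in this pair too.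

For a further pair of this class, the gap in the gas phase stands for the gap in the conductor-like model of acetonitrile, give or take 1.6 kcal/mol in eight cases of ten; against a gap's 0.7 kcal/mol, a barrier's own median move is 5.0 kcal/mol: twice as much or more; what is counted is what the change of medium does to a pair's gap, not the error of the continuum model.

Worked on this pair: a move of 0.2 kcal/mol, within the allowance of 1.6 kcal/mol; the 2-fluorophenyl member has the lower barrier in the gas phase and in the conductor-like model of acetonitrile alike: the order holds.

How often such an estimate holds was counted on some computed cases of the class; for further cases it may hold less often.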